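Which bonds have to be made and which have to be broken in `O=c1o[cH:8][cH:1][cH:9][cH:7]1.CC(=O)N[CH:3]=[CH2:6]>>CC(=O)N[C@@H:3]1[C@H:7]2C(=O)O[C@H:8]([CH:1]=[CH:9]2)[CH2:6]1`?

The step drawn here, read from left to right, is a Diels-Alder reaction of a 2-pyrone with an alkene.

Two bonds form, C7-C3 and C8-C6, and no bond breaks. In the pyrone ring, C7-C9 drops to a single bond, C1-C8 drops to a single bond, and C9-C1 rises to a double bond. In the alkene, C3-C6 drops to a single bond.

On the left stand two molecules. One is the pyrone, a six-membered ring of five carbons and one oxygen, with a carbonyl group on the carbon next to that oxygen. C8 is the ring carbon bonded to the ring oxygen, and C7 is the ring carbon bonded to the carbonyl carbon; each carries one hydrogen. The other is an acetamide whose nitrogen bears a vinyl group: C3 carries that nitrogen and one hydrogen, and C6 is a methylene end.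

On the right stands one molecule, a bicyclic lactone. C7 and C8 are its bridgeheads, linked by three bridges of two atoms each: C9 and C1, the carbonyl carbon and the lactone oxygen, and C3 and C6. The acetamide nitrogen stands on C3.

Reaction energies are differences between the separate, relaxed molecules of the two sides; electronic energies in the gas phase are used throughout; the geometries come from B3LYP-D3(BJ)/def2-SVP and stay the same at both levels.

This step's reaction energy is -21.9 kcal/mol at B3LYP-D3(BJ)/def2-SVP and -16.0 kcal/mol at B3LYP-D3(BJ)/def2-TZVP; that is a shift of +5.9 kcal/mol.

In this class, with 317 steps counted, the shift has a median of +7.0 kcal/mol, eight of ten from +6.2 kcal/mol to +8.4 kcal/mol; among those counted, this step lies under that span.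

With a further step of this class in hand, its reaction energy at B3LYP-D3(BJ)/def2-SVP plus 7.0 kcal/mol stands for the one at B3LYP-D3(BJ)/def2-TZVP, usually to within 1.4 kcal/mol, as far as that span reaches from the median; it is the shift's spread that the margin measures: how near either level comes to the true value is another matter.

This step by the rule: -21.9 kcal/mol plus 7.0 kcal/mol comes to -14.9 kcal/mol; the value computed at B3LYP-D3(BJ)/def2-TZVP is -16.0 kcal/mol, 1.1 kcal/mol away, inside the margin; a step beyond the span's end nearer the median can still lie inside the margin, which is the span's longer side.

How often such an estimate holds was counted on some computed cases of the class; for further cases it may hold less often.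

With the geometries unchanged, a better level, ωB97M-V/def2-TZVP, gives this step a reaction energy of -27.6 kcal/mol.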